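`CCOC(=O)[C:2]1=[CH:5][CH2:4][C:7](=[O:3])[C@@H:9]1C>>CCOC(=O)/[C:2]([CH:5]=[CH2:4])=[CH:9]\C.[C-:7]#[O+:3]`

`CCC(=O)[C:2]1=[CH:5][CH2:4][C:7](=[O:3])[C@@H:9]1C>>CCC(=O)/[C:2]([CH:5]=[CH2:4])=[CH:9]\C.[C-:7]#[O+:3]`

One class holds both reactions shown: taken from left to right as drawn, either one is a cheletropic loss of carbon monoxide from a cyclic ketone to a diene.

The two structures differ at one place: the ethoxycarbonyl member has an ethoxycarbonyl group on C2, and the propanoyl member has a propanoyl group there. In each, a carbonyl carbon of that group is bonded to C2; this carbon carries an ethoxy group in the ethoxycarbonyl member and an ethyl group in the propanoyl member. On the left-hand side of each reaction stands one molecule, a five-membered ring of C2, C5, C4, C7 and C9, with the ketone carbon C7 between C4 and C9, a ring double bond C5-C2, and a methyl group on C9. On the right-hand side stand two molecules: an open-chain diene running from C4 through C5 and C2 to C9, and carbon monoxide, made of C7 and O3. The bonds C4-C7 and C9-C7 break, and the ring is gone. C4-C5 rises to a double bond, and so does C2-C9. C5-C2 drops to a single bond. C7-O3, a double bond on the left, is drawn as a triple bond on the right. On the left, the changed group sits on C2, an atom whose bonds change, with C9 between C2 and C7. On the right, it sits on C2 again, the diene carbon bonded to both C5 and C9.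

The reaction energies compared are electronic ones, from the single level B3LYP-D3(BJ)/def2-SVP; reaction energies are ranked with their signs, the more negative being the lower, and not ranked at 1.0 kcal/mol or less apart; the structures of reactants and products were optimised once, in the gas phase, and both media use them; for both members the reaction energy is taken between the separate, relaxed molecules of the two sides, right-hand side less left-hand side. For the reaction energy in the gas phase the calculation returns 32.7 kcal/mol for the ethoxycarbonyl member and 33.8 kcal/mol for the propanoyl member; the two differ by 1.1 kcal/mol, with the ethoxycarbonyl member the lower. In a conductor-like polarizable continuum model of toluene, 33.8 kcal/mol is computed as the reaction energy of the ethoxycarbonyl member, 35.3 kcal/mol as that of the propanoyl member; the ethoxycarbonyl member's reaction energy is the lower of the two, by 1.5 kcal/mol. The difference, the propanoyl member's reaction energy less the ethoxycarbonyl member's, is what a formal exchange would cost or give: the propanoyl member's reaction forwards together with the ethoxycarbonyl member's backwards. On going from the gas phase to the conductor-like model of toluene the reaction energy of the ethoxycarbonyl member shifts by +1.1 kcal/mol, the one of the propanoyl member by +1.5 kcal/mol; the difference between the two changes by 0.4 kcal/mol, from +1.1 kcal/mol to +1.5 kcal/mol. The count for this class covers 320 pairs built from 264 reactions: a reaction energy shifts by 1.3 kcal/mol in the median, a difference by 0.2 kcal/mol (sizes only); eight in ten differences change by 0.4 kcal/mol at most; a lower member can be named in the gas phase in 192 pairs: in the conductor-like model of toluene the same member is lower in 178, the other in none, and the call is too close in 14; that count includes this pair. Given a further pair from this class, no correction is applied: the difference in the gas phase is taken over in the conductor-like model of toluene, and eight times out of ten that misses by 0.4 kcal/mol or less; the ranking is kept in 178 of 192 ranked pairs; the 0.2 kcal/mol of a difference compares with 1.3 kcal/mol for a reaction energy on its own: at least double; what is measured is the change of medium, not the error of the continuum model. Carried over unchanged, this pair's difference would be off by 0.4 kcal/mol, within the 0.4 kcal/mol allowed; the ranking is the same both times: the ethoxycarbonyl member lies lower in the gas phase and in the conductor-like model of toluene.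

How often such an estimate holds was counted on some computed cases of the class; for further cases it may hold less often.

The gas-phase reaction energies are better taken from ωB97M-V/def2-TZVP, which on the same geometries gives +28.4 kcal/mol for the ethoxycarbonyl member and +28.9 kcal/mol for the propanoyl member.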